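In `[CH2:5]=[CH:4][CH2:6][O:7][C:9](=[CH2:3])OC(C)C` the carbon C9 carries two oxygen substituents and a terminal methylene, C3, to which it is doubly bonded. One oxygen belongs to an isopropoxy group that keeps its bonds throughout. The other, O7, is linked through the methylene C6 to a vinyl unit made of C4 and the terminal methylene C5. The chain C3, C9, O7, C6, C4, C5 thus places two alkene ends within reach of each other. With labels the step reads `CC(C)O[C:9]([O:7][CH2:6][CH:4]=[CH2:5])=[CH2:3]>>CC(C)O[C:9](=[O:7])[CH2:3][CH2:5][CH:4]=[CH2:6]`. In going to the ester `[CH2:6]=[CH:4][CH2:5][CH2:3][C:9](=[O:7])OC(C)C`, C3-C5 forms and O7-C6 breaks. Around them the drawn double bonds shift: C9-O7 rises to a double bond, C6-C4 rises to a double bond, C3-C9 drops to a single bond, and C4-C5 drops to a single bond. The product holds an ester carbonyl group at C9 and a new terminal alkene between C4 and C6. At the transition state the reacting atoms form a ring of six atoms, and the optimised saddle point has the boat shape. How high does this saddle point lie, and how does the answer depend on the level at which the energy is evaluated? A convention comes before any value: barriers are counted from the reactant at its lowest located minimum; unless something else is named they are given in electronic energy, in the gas phase, at ωB97M-V/def2-TZVP//B3LYP-D3(BJ)/def2-SVP. Under this convention the calculation finds a 26.8 kcal/mol barrier in electronic energy above the reactant at its lowest located minimum at ωB97M-V/def2-TZVP//B3LYP-D3(BJ)/def2-SVP in the gas phase. The same saddle point and the same minima can be evaluated with other functionals and basis sets, and each gives a value of its own for the one climb. What does each level return? Side by side, keeping the structures of the saddle point and of the minima on both sides as B3LYP-D3(BJ)/def2-SVP gave them, the barrier in electronic energy above the reactant at its lowest located minimum in the gas phase is 21.3 kcal/mol at B3LYP-D3(BJ)/def2-SVP, 22.6 kcal/mol at B3LYP/6-31G(d), 19.6 kcal/mol at B3LYP-D3(BJ)/6-31G(d), 27.9 kcal/mol at M06-2X/def2-TZVP and 26.8 kcal/mol at ωB97M-V/def2-TZVP. Each value can then be referred to the level that produced the geometries. For the first alternative, set against B3LYP-D3(BJ)/def2-SVP, B3LYP/6-31G(d)//B3LYP-D3(BJ)/def2-SVP raises the barrier, counted from the reactant at its lowest located minimum, by 1.3 kcal/mol, both in electronic energy in the gas phase. With the dispersion-corrected variant in that basis, set against B3LYP-D3(BJ)/def2-SVP, B3LYP-D3(BJ)/6-31G(d)//B3LYP-D3(BJ)/def2-SVP lowers the barrier, counted from the reactant at its lowest located minimum, by 1.7 kcal/mol, both in electronic energy in the gas phase. Finally, set against B3LYP-D3(BJ)/def2-SVP, M06-2X/def2-TZVP//B3LYP-D3(BJ)/def2-SVP raises the barrier, counted from the reactant at its lowest located minimum, by 6.6 kcal/mol, both in electronic energy in the gas phase.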